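`Fc1cc(F)cc(-[n:9]2[n:3][cH:1][n:2][n:4]2)c1`

How does the barrier for losing dinitrogen from this tetrazole ring respond when the group on N9 is changed from 3,5-difluorophenyl to difluoromethyl?

Start with the drawings. The 3,5-difluorophenyl member is `Fc1cc(F)cc(-[n:9]2[n:3][cH:1][n:2][n:4]2)c1`, and the difluoromethyl member is `FC(F)[n:9]1[n:3][cH:1][n:2][n:4]1`. Each has a five-membered ring of four nitrogens and one carbon, and the varied group sits on the ring nitrogen N9. In one member N9 carries a benzene ring with a fluorine on each meta position. In the other it carries a carbon with two fluorines and one hydrogen. Neither group sits on C1, N2, N3 or N4.

With the atoms labelled, the 3,5-difluorophenyl member reacts as `Fc1cc(F)cc(-[n:9]2[n:3][cH:1][n:2][n:4]2)c1>>Fc1cc(F)cc([N-:9][N+:3]#[CH:1])c1.[N:2]#[N:4]`, and the difluoromethyl member as `FC(F)[n:9]1[n:3][cH:1][n:2][n:4]1>>FC(F)[N-:9][N+:3]#[CH:1].[N:2]#[N:4]`. Two ring bonds break, C1-N2 and N9-N4. N2 and N4 leave as dinitrogen. A chain of N9, N3 and C1 stays behind, with a negative charge drawn on N9 and a positive one on N3. The changed group stands on an atom that loses a bond.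

From the structures alone, the forecaster reasoned that negative charge would gather on N9 as the two bonds stretched. It expected the 3,5-difluorophenyl group to spread that charge into its ring by conjugation, and it thought the two meta fluorines would make the ring a better acceptor. The forecaster argued that the difluoromethyl group would offer inductive help but no pi system to spread the charge. It concluded that the 3,5-difluorophenyl member should have the lower barrier, and it guessed a figure for the gap between the two.

Unless something else is named, barriers are counted from the reactant at its lowest located minimum and given in electronic energy, in the gas phase, at ωB97M-V/def2-TZVP//B3LYP-D3(BJ)/def2-SVP. On the order of the two members, the blind forecast that the 3,5-difluorophenyl member would have the lower barrier does not hold: the barrier in electronic energy above the reactant at its lowest located minimum at ωB97M-V/def2-TZVP//B3LYP-D3(BJ)/def2-SVP in the gas phase for the 3,5-difluorophenyl member, 46.6 kcal/mol, is higher than that for the difluoromethyl member, 43.4 kcal/mol. The blind forecast of 3.0 kcal/mol for the gap by which the 3,5-difluorophenyl member would lie below the other, both barriers taken in electronic energy above the reactant at its lowest located minimum at ωB97M-V/def2-TZVP//B3LYP-D3(BJ)/def2-SVP in the gas phase, came out 6.2 kcal/mol too large. For the change of group itself, the barrier in electronic energy above the reactant at its lowest located minimum at ωB97M-V/def2-TZVP//B3LYP-D3(BJ)/def2-SVP in the gas phase of the 3,5-difluorophenyl member lies 3.2 kcal/mol above that of the difluoromethyl member.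

Now look at the two transition states. The changed group stands on N9. The bond to look at is N9-N4, and then C1-N2. How far has each of them come in the two members? Bond orders are Wiberg bond orders in the IAO basis, at B3LYP-D3(BJ)/def2-SVP. For these two bonds and their balance, the two members are about the same in the mean share of their change in bond order that the two breaking bonds have made, the share of its change in bond order that C1-N2 has made, the share of its change in bond order that N9-N4 has made and the synchronicity, all at the transition state. As for the place on the path, the transition state is late in both members.

Where does the step end? The reaction energy in electronic energy between the separate, relaxed molecules of the two sides at ωB97M-V/def2-TZVP//B3LYP-D3(BJ)/def2-SVP in the gas phase for the difluoromethyl member, 16.3 kcal/mol, is lower than that for the 3,5-difluorophenyl member, 20.4 kcal/mol. The final comparison returns to the barriers, where the barrier in electronic energy above the reactant at its lowest located minimum at B3LYP-D3(BJ)/def2-SVP in the gas phase for the 3,5-difluorophenyl member, 39.2 kcal/mol, is higher than that for the difluoromethyl member, 37.8 kcal/mol.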